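`C=N/[N+:7](C)=[C-:4]\[CH2:1][CH2:8]C`

Student: How high is the barrier when the carbon C8 moves from C1 onto C4 in `C=N/[N+](C)=[C-]\CCC`, and what does the transition state look like?

Tutor: Let us begin with what the forecaster could see, and what not. It had the two drawn structures, the list of bonds that change, and the level and the medium of the question. It had no energy, no length and no bond order from the calculation. The whole step, with labels on the reacting atoms, is `C=N/[N+:7](C)=[C-:4]\[CH2:1][CH2:8]C>>C=N[N:7](C)[C:4](=[CH2:1])[CH2:8]C`.

Read the reactant as drawn. N7 bears a formal positive charge and is doubly bonded to C4, which bears the formal negative charge. C4 carries a chain that begins at C1, and C8 is attached to C1. In the product `C=N[N:7](C)[C:4](=[CH2:1])[CH2:8]C` both formal charges are gone. The bond C8-C4 forms and the bond C8-C1 breaks. C1 ends as a terminal methylene carbon, and C4-C1 rises to a double bond, while N7-C4 drops to a single bond. C8, C1 and C4 make up a ring of three atoms at the transition state, and N7 stands outside that ring.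

Now the forecast. The forecaster reasoned that a carbon migrating onto a neighbouring carbon with a negative formal charge would have to bridge both carbons. It thought that such a bridge would carry an unfavourable count of electrons. It expected the loss of the charge separation and the new carbon-carbon double bond to make the step strongly downhill, and it expected this to pull the barrier down. The forecaster argued that C8-C1 would still need much stretching before bonding to C4 could develop. From these two pulls it guessed its barrier. For the geometry, the forecaster pictured C8 as roughly symmetrically bridged. It expected the breaking bond to be somewhat shorter than the forming one, since the downhill course should shift the saddle point toward the reactant side. It reasoned that the small ring would keep the two distances close, and it guessed a central transition state.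

On to the computed geometry, starting with the new bond. The optimised saddle point has a C8-C4 distance of 1.88 Å at the transition state, and at the end of the migration this bond settles at a C8-C4 distance of 1.51 Å at the product end of the path. The blind forecast of 2.15 Å for C8-C4 at the transition state came out 0.27 Å too long.

The bond that is given up starts with a C8-C1 distance of 1.53 Å at the reactant end of the path. At the top of the path the calculation finds a C8-C1 distance of 1.96 Å at the transition state. For this length, the forecast of 2.05 Å for C8-C1 came out 0.09 Å too long, which counts as a hit. But the guess that the breaking bond would be shorter than the forming one does not hold: at the transition state C8-C1 is the longer of the two.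

How far have the bonds come at that point? A word on the measures: the charges are IAO charges and the bond orders are of Wiberg's kind, in the IAO basis, at B3LYP-D3(BJ)/def2-SVP. The bridge shows a bond order of 0.49 for C8-C4 at the transition state and a bond order of 0.50 for C8-C1. Around it stand a bond order of 1.24 for N7-C4 and a bond order of 1.43 for C4-C1. As a mean, on average the two forming and breaking bonds stand at 49% of their change in bond order. Along the path the bonds change in one stage. On the place of the saddle point along the path, the blind forecast that the transition state would be central holds: the saddle point is central.

That leaves the energies, and they need a convention: the level is ωB97M-V/def2-TZVP//B3LYP-D3(BJ)/def2-SVP in the gas phase and the energies are given in electronic energy, unless something else is named; a barrier is counted from the minimum at the reactant end of the path. From one end of the path to the other the calculation gives a -31.2 kcal/mol reaction energy in electronic energy between the minima at the two ends of the path at ωB97M-V/def2-TZVP//B3LYP-D3(BJ)/def2-SVP in the gas phase. For the climb itself, on the geometries optimised at B3LYP-D3(BJ)/def2-SVP, the saddle point's and those of the minima on both sides, the barrier in electronic energy above the minimum at the reactant end of the path in the gas phase comes to 43.5 kcal/mol at B3LYP-D3(BJ)/def2-SVP, 44.6 kcal/mol at M06-2X/def2-TZVP and 46.0 kcal/mol at ωB97M-V/def2-TZVP. The blind forecast of 32.0 kcal/mol for the barrier in electronic energy above the minimum at the reactant end of the path at ωB97M-V/def2-TZVP//B3LYP-D3(BJ)/def2-SVP in the gas phase came out 14.0 kcal/mol too low.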